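The problem as set concerns one fragmentation, `C=[C:1]([NH:5]N)[CH2:7]O>>O[CH3:7].C=[C:1]=[N:5]N`. What barrier does the step have, and what is its reaction energy? Unless something else is named, an energy here is an electronic energy at B3LYP-D3(BJ)/def2-SVP in the gas phase, and a barrier is counted from the minimum at the reactant end of the path.

The solution starts from the drawn structures. In `C=[C:1]([NH:5]N)[CH2:7]O` the carbon C1 carries both the hydroxymethyl carbon C7 and the nitrogen N5, and N5 carries H5. On the product side the former H5 stands on C7, giving `O[CH3:7]`, and the remaining fragment is `C=[C:1]=[N:5]N`. C7-H5 forms, while N5-H5 breaks and C7-C1 breaks. N5-C1 rises to a double bond. The reacting atoms N5, H5, C7 and C1 close a ring of four atoms at the transition state.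

How high is the barrier of such a ring? The forecaster reasoned that a four-centre hydrogen transfer coupled to carbon-carbon cleavage has poor overlap and gets almost no help from the pi system. It reasoned that the hydrazino nitrogen gives up its hydrogen fairly readily and that the developing nitrogen-carbon double bond would stabilise somewhat. The forecaster thought that the oxygen next to C7 would not stabilise the carbanion-like character growing there, and it expected an energetically costly step. From this a large barrier was expected. As for the hydrogen, the forecaster pictured it more than midway in its transfer yet still bound to nitrogen.

For this case the calculation gives a barrier in electronic energy above the minimum at the reactant end of the path at B3LYP-D3(BJ)/def2-SVP in the gas phase that comes to 97.9 kcal/mol. Against that value, the blind forecast of 66.0 kcal/mol for the barrier in electronic energy above the minimum at the reactant end of the path at B3LYP-D3(BJ)/def2-SVP in the gas phase came out 31.9 kcal/mol too low. The other quantity asked for is a reaction energy in electronic energy between the minima at the two ends of the path at B3LYP-D3(BJ)/def2-SVP in the gas phase that comes to 24.1 kcal/mol.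

Where does H5 stand at the saddle point? The optimised structure has lengths of 1.31 Å for C7-H5 and 1.50 Å for N5-H5 and 1.83 Å for C7-C1 at the transition state. The forecast of 1.52 Å for C7-H5 came out 0.21 Å too long. On the nitrogen side, the forecast of 1.28 Å for N5-H5 came out 0.22 Å too short. The end points of the path provide the reference, with an N5-H5 distance of 1.02 Å at the reactant end of the path and a C7-C1 distance of 1.52 Å; methanol as formed shows a C7-H5 distance of 1.11 Å at the product end of the path.

How far has each bond changed? For what comes next, charges are IAO charges and bond orders are Wiberg bond orders in the IAO basis. In these terms N5-H5 has made 73% of its change in bond order at the transition state, and C7-H5 has made 41% of its change in bond order. For the carbon-carbon bond, C7-C1 has made 44% of its change in bond order. The bond between nitrogen and C1 shows a bond order of 1.50 for N5-C1. As to the position of the saddle point, this is a central transition state, and the path runs in one stage.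

Answer: a barrier of 97.9 kcal/mol in electronic energy above the minimum at the reactant end of the path at B3LYP-D3(BJ)/def2-SVP in the gas phase; a reaction energy of 24.1 kcal/mol in electronic energy between the minima at the two ends of the path at B3LYP-D3(BJ)/def2-SVP in the gas phase.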